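The diene `[CH2:3]=[CH:2][C:5](=[CH2:8])OC` carries a methoxy group on C5, one of its two inner carbons, while its ends, C3 and C8, are plain methylene carbons. Its partner is an aldehyde, and the aldehyde is the one thing that varies: `O=CC(F)F` in the difluoromethyl member and `O=Cc1ccccc1Cl` in the 2-chlorophenyl member. The reaction of the difluoromethyl member, as drawn, is `CO[C:5]([CH:2]=[CH2:3])=[CH2:8].FC(F)[CH:6]=[O:9]>>CO[C:5]1=[CH:2][CH2:3][C@@H:6](C(F)F)[O:9][CH2:8]1`. Two bonds form, C3-C6 and C8-O9, and the drawn product is a ring of six atoms. C2-C5 rises to a double bond, and C2-C3, C5-C8 and C6-O9 drop to single bonds. The varied group stands on C6, the aldehyde carbon, which is itself an atom that gains a bond.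

The forecaster pictured the diene as supplying the filled orbital. The forecaster reasoned that the barrier should turn mainly on how low the empty orbital of the aldehyde would lie. It expected the two fluorine atoms to withdraw electron density through the sigma framework and make C6 markedly more electrophilic. The forecaster reasoned that the aryl ring would delocalise the empty orbital by conjugation. It thought that part of this conjugation would be given up as C6 became tetrahedral. The forecaster assumed that the ortho chlorine would twist the ring. The forecaster concluded that the difluoromethyl member should have the lower barrier, and it guessed how wide the gap between the two would be.

The setting, unless another is named: electronic energy, ωB97M-V/def2-TZVP//B3LYP-D3(BJ)/def2-SVP, the gas phase, with a barrier measured from the separated molecules. The members are compared by their exo transition states, and the endo ones are left out. The blind forecast that the difluoromethyl member would have the lower barrier holds: the barrier in electronic energy above the separated molecules at ωB97M-V/def2-TZVP//B3LYP-D3(BJ)/def2-SVP in the gas phase for the 2-chlorophenyl member, 30.1 kcal/mol, is higher than that for the difluoromethyl member, 24.2 kcal/mol. On the size of the gap, the blind forecast of 4.0 kcal/mol for the gap by which the difluoromethyl member would lie below the other, both barriers taken in electronic energy above the separated molecules at ωB97M-V/def2-TZVP//B3LYP-D3(BJ)/def2-SVP in the gas phase, came out 1.9 kcal/mol too small, which counts as a hit. In the calculation, the barrier in electronic energy above the separated molecules at ωB97M-V/def2-TZVP//B3LYP-D3(BJ)/def2-SVP in the gas phase of the difluoromethyl member lies 5.9 kcal/mol below that of the 2-chlorophenyl member.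

The varied group stands on C6. The bond to ask about next is C3-C6, the one that C6 gains. In the optimised structures, C3-C6 at the transition state of the difluoromethyl member, 2.01 Å, is shorter than that bond at the transition state of the 2-chlorophenyl member, 2.08 Å. The other new bond joins C8 to the aldehyde oxygen O9. C8-O9 at the transition state of the 2-chlorophenyl member, 1.95 Å, is shorter than that bond at the transition state of the difluoromethyl member, 2.09 Å. Bond orders are Wiberg bond orders in the IAO basis, at B3LYP-D3(BJ)/def2-SVP. Read in those terms, the mean share of their change in bond order that the two forming bonds have made at the transition state of the 2-chlorophenyl member, 46%, and that at the transition state of the difluoromethyl member, 42%, are about the same. C3-C6 and C8-O9 are about equally far along at the transition state of the 2-chlorophenyl member. As to how evenly the two bonds change, the synchronicity at the transition state of the 2-chlorophenyl member, 0.96, is larger than that at the transition state of the difluoromethyl member, 0.82. Along the path, the transition state is central in both members. At the end of the step, the reaction energy in electronic energy between the separate, relaxed molecules of the two sides at ωB97M-V/def2-TZVP//B3LYP-D3(BJ)/def2-SVP in the gas phase for the 2-chlorophenyl member, -26.2 kcal/mol, is higher than that for the difluoromethyl member, -33.4 kcal/mol. For comparison, the barrier in electronic energy above the separated molecules at B3LYP-D3(BJ)/def2-SVP in the gas phase for the 2-chlorophenyl member, 24.1 kcal/mol, is higher than that for the difluoromethyl member, 17.0 kcal/mol.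

Does the C8-O9 distance at the transition state go along with the barrier here?

In this pair the lower barrier in electronic energy above the separated molecules at ωB97M-V/def2-TZVP//B3LYP-D3(BJ)/def2-SVP in the gas phase goes with the longer C8-O9 distance at the transition state.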